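In `C[n:9]1[n:5][n:6][c:7](-c2ccccc2C2CC2)[n:2]1` the ring nitrogen N9 carries a methyl group, and C7 carries a phenyl ring with a cyclopropyl group on the carbon next to the link. N2 stands between these two substituted ring atoms, while N5 and N6 carry no group at all. The ring has five members: four nitrogens and one carbon.

Which bonds have to change? The drawing answers that: `C[n:9]1[n:5][n:6][c:7](-c2ccccc2C2CC2)[n:2]1>>C[N-:9][N+:2]#[C:7]c1ccccc1C1CC1.[N:5]#[N:6]`. The step drawn here, read from left to right, is a loss of dinitrogen from a 2,5-disubstituted tetrazole to a nitrile imine. Two bonds of the ring break, C7-N6 and N9-N5, and N5 and N6 end as the dinitrogen molecule `N#N`. On the right-hand side, C7-N2 is drawn as a triple bond, with a formal positive charge on N2 and a formal negative charge on N9. C7 keeps its aryl group and N9 keeps its methyl group. The cyclopropyl ring is drawn alike on both sides.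

On which structures do the energies rest? The saddle point and the minima on both sides were optimised at B3LYP-D3(BJ)/def2-SVP, and each of the other four levels is a single point on those structures.

How high is the saddle point at the level of its own geometry? Unless something else is named, an energy here is an electronic energy at B3LYP-D3(BJ)/def2-SVP in the gas phase, and a barrier is counted from the reactant at its lowest located minimum. For this step the calculation arrives at a 42.8 kcal/mol barrier in electronic energy above the reactant at its lowest located minimum at B3LYP-D3(BJ)/def2-SVP in the gas phase.

What do the other levels give for this one saddle point? The first of the four yields a 41.1 kcal/mol barrier in electronic energy above the reactant at its lowest located minimum at B3LYP/6-31G(d)//B3LYP-D3(BJ)/def2-SVP in the gas phase. The second brings a 38.8 kcal/mol barrier in electronic energy above the reactant at its lowest located minimum at B3LYP-D3(BJ)/def2-TZVP//B3LYP-D3(BJ)/def2-SVP in the gas phase. Turning to the third, the calculation has a 50.3 kcal/mol barrier in electronic energy above the reactant at its lowest located minimum at ωB97M-V/def2-TZVP//B3LYP-D3(BJ)/def2-SVP in the gas phase. The fourth comes out with a 54.5 kcal/mol barrier in electronic energy above the reactant at its lowest located minimum at ωB97X-D/def2-SVP//B3LYP-D3(BJ)/def2-SVP in the gas phase.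

What stands between the two sides of the reaction, the tetrazole on the left and the two product molecules on the right? The level of the geometry gives a reaction energy in electronic energy between the separate, relaxed molecules of the two sides at B3LYP-D3(BJ)/def2-SVP in the gas phase that comes to 25.5 kcal/mol. In the same order as the barriers, the first of the other levels has a reaction energy in electronic energy between the separate, relaxed molecules of the two sides at B3LYP/6-31G(d)//B3LYP-D3(BJ)/def2-SVP in the gas phase that comes to 21.9 kcal/mol. The second has a reaction energy in electronic energy between the separate, relaxed molecules of the two sides at B3LYP-D3(BJ)/def2-TZVP//B3LYP-D3(BJ)/def2-SVP in the gas phase that comes to 17.7 kcal/mol. The third has a reaction energy in electronic energy between the separate, relaxed molecules of the two sides at ωB97M-V/def2-TZVP//B3LYP-D3(BJ)/def2-SVP in the gas phase that comes to 25.9 kcal/mol. The fourth has a reaction energy in electronic energy between the separate, relaxed molecules of the two sides at ωB97X-D/def2-SVP//B3LYP-D3(BJ)/def2-SVP in the gas phase that comes to 33.2 kcal/mol.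

How far, then, does the barrier at each level stand from the barrier at the level of the geometry, and in which direction? Taking the levels once more in the same order, the opening comparison is this one: set against B3LYP-D3(BJ)/def2-SVP, B3LYP/6-31G(d)//B3LYP-D3(BJ)/def2-SVP lowers the barrier, counted from the reactant at its lowest located minimum, by 1.7 kcal/mol, both in electronic energy in the gas phase. With the triple of levels still to come, the second reads on from there: set against B3LYP-D3(BJ)/def2-SVP, B3LYP-D3(BJ)/def2-TZVP//B3LYP-D3(BJ)/def2-SVP lowers the barrier, counted from the reactant at its lowest located minimum, by 4.0 kcal/mol, both in electronic energy in the gas phase. For the third of the four, set against B3LYP-D3(BJ)/def2-SVP, ωB97M-V/def2-TZVP//B3LYP-D3(BJ)/def2-SVP raises the barrier, counted from the reactant at its lowest located minimum, by 7.5 kcal/mol, both in electronic energy in the gas phase. And for the fourth, set against B3LYP-D3(BJ)/def2-SVP, ωB97X-D/def2-SVP//B3LYP-D3(BJ)/def2-SVP raises the barrier, counted from the reactant at its lowest located minimum, by 11.7 kcal/mol, both in electronic energy in the gas phase.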